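`c1(Cl)ccc(N2[C@H](c3c(Cl)cc(cc3)Cl)CC[C@H](C2)[CH2:4][N:2]2[CH2:6][CH2:1][N:7]([CH2:5][CH2:3]2)S(=O)(C)=O)cc1`

A methanesulfonyl group sits on N7, and the methylene carbon C4 sits on N2. Through C4, N2 is tied to a carbon of a piperidine ring. The nitrogen of that piperidine carries a chlorophenyl ring, and the ring carbon next to this nitrogen carries a dichlorophenyl ring. The whole molecule is drawn here: `c1(Cl)ccc(N2[C@H](c3c(Cl)cc(cc3)Cl)CC[C@H](C2)[CH2:4][N:2]2[CH2:6][CH2:1][N:7]([CH2:5][CH2:3]2)S(=O)(C)=O)cc1`.

The step is a piperazine ring leaving its chair. The moving part is the chain C1-C6-N2-C3-C5-N7, and the bond N7-C1 closes it into the ring. Its carbons C1, C6, C3 and C5 are all methylene groups and carry only hydrogens, while its nitrogens N2 and N7 face each other across the ring and carry the substituents. The aryl rings lie several bonds away from the folding atoms, beyond C4 and the piperidine.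

Behind both geometries and energies stands OrbMol v2 (a neural network potential). The drawing leaves several questions open. Which shape does the ring reach at the end of the step? Where does C4 stand at the start? Does the ring pucker grow on the way up, or only after the saddle point? What happens to the geometry at N7, the nitrogen under the sulfonyl group? What does the fold cost?

The ring starts as a chair and ends as a twist-boat. C4 on N2 is equatorial in the starting chair. In the chair the total pucker of the ring is 0.56 Å, at the top 0.55 Å, in the twist-boat 0.73 Å. The total of the bond angles around N7 reads 344° at the top, against about 350° in the chair and about 355° in the twist-boat.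

The potential imitates ωB97M-V in def2-TZVPD. The energies of the fold can now be set beside these shapes.

Barriers start from the starting form, in gas-phase electronic energy. The ring makes a climb of 11.9 kcal/mol to the saddle point. The path was traced from a single starting conformer. The step ends 6.3 kcal/mol above its start, and the folded form then faces 5.6 kcal/mol for the reverse step. This is the first leg of a ring inversion; the way on to the other chair was not computed.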